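`[H]/N=[C:6](/C)[NH2:4].N/[CH:5]=[CH:3]\N`

Start from the drawings. The amidine partner `[H]/N=[C:6](/C)[NH2:4]` has C6 carrying a methyl group, an imine nitrogen and the amino nitrogen N4. The other partner is an alkene: C3 carries an amino group in both members, while C5 carries the group that varies, an amino group in `N/C=C\N` and a methyl group in `C/C=C\N`. With labels, the amino member is written `[H]/N=[C:6](/C)[NH2:4].N/[CH:5]=[CH:3]\N>>[H]/N=[C:6](/C)[C@@H:5](N)[CH:3](N)[NH2:4]` and the methyl member `C/[CH:5]=[CH:3]\N.[H]/N=[C:6](/C)[NH2:4]>>[H]/N=[C:6](/C)[C@H:5](C)[CH:3](N)[NH2:4]`. Reading across the arrow, C6-C5 forms, N4-C3 forms, C6-N4 breaks and C3-C5 drops to a single bond, and C6, C5, C3 and N4 make up the ring of four atoms at the transition state. The varied group sits on C5, an atom that gains a bond.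

The forecaster reasoned that the nitrogen on C3 would push density onto C5. It mistakenly thought an amino group on C5 would make C5 a stronger nucleophile toward C6, though such a group pushes π density onto the far carbon, C3. It judged a methyl group to offer only weak donation. The forecaster expected the amino member to have the lower barrier. It reasoned that the nitrogen on C3 would already give the bulk of the donation in both members, so that the second nitrogen would add only an increment to the gap.

Barriers are counted from the complex of the two partners; unless something else is named they are given in electronic energy, in the gas phase, at ωB97M-V/def2-TZVP//B3LYP-D3(BJ)/def2-SVP. The blind forecast that the amino member would have the lower barrier holds: the barrier in electronic energy above the complex of the two partners at ωB97M-V/def2-TZVP//B3LYP-D3(BJ)/def2-SVP in the gas phase for the amino member, 54.9 kcal/mol, is lower than that for the methyl member, 62.2 kcal/mol. As for the size of the gap, the blind forecast of 3.0 kcal/mol for the gap by which the amino member would lie below the other, both barriers taken in electronic energy above the complex of the two partners at ωB97M-V/def2-TZVP//B3LYP-D3(BJ)/def2-SVP in the gas phase, came out 4.3 kcal/mol too small. In the calculation, the barrier in electronic energy above the complex of the two partners at ωB97M-V/def2-TZVP//B3LYP-D3(BJ)/def2-SVP in the gas phase of the amino member lies 7.3 kcal/mol below that of the methyl member.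

Now the transition states. Bond orders are Wiberg bond orders in the IAO basis and charges are IAO charges, at B3LYP-D3(BJ)/def2-SVP. The varied group stands on C5. The bond to ask about next is C6-C5. C6-C5 is further along than N4-C3 at the transition state of the amino member, and at the transition state of the amino member, C6-C5 is further along than C6-N4. Turning to the other member, C6-C5 is further along than N4-C3 at the transition state of the methyl member, and C6-C5 is further along than C6-N4 at the transition state of the methyl member.

Then N4, which moves from C6 to C3. N4-C3 at the transition state of the amino member, 1.99 Å, is longer than C6-N4, 1.57 Å, and N4-C3 at the transition state of the methyl member, 2.01 Å, is longer than C6-N4, 1.59 Å. Set side by side, the two members are about the same in the C6-C5 distance, the N4-C3 distance, the C6-N4 distance, the charge on C6, the charge on N4 and the charge on C3, all at the transition state. That leaves the atom with the varied group on it, C5: the charge on C5 at the transition state of the amino member, -0.09 e, is more positive than that at the transition state of the methyl member, -0.18 e.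

The transition state is central in both members. And where the step ends: the reaction energy in electronic energy between the minima at the two ends of the path at ωB97M-V/def2-TZVP//B3LYP-D3(BJ)/def2-SVP in the gas phase for the methyl member, -4.2 kcal/mol, and that for the amino member, -4.9 kcal/mol, are about the same.

One more pair of barriers, for my own reference. The calculation also has a barrier of 56.1 kcal/mol in electronic energy above the complex of the two partners at B3LYP-D3(BJ)/def2-SVP in the gas phase for the amino member. Beside it stands a barrier of 63.5 kcal/mol in electronic energy above the complex of the two partners at B3LYP-D3(BJ)/def2-SVP in the gas phase for the methyl member.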